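`c1coc([CH2:1][OH:5])n1.COC[CH:9]=[O:2]`

Question: what does exchanging the oxazol-2-yl ring on C1 for a 2-fluorophenyl ring do to the barrier of this hydrogen transfer from an alcohol to an aldehyde, and to its transition state?

The oxazol-2-yl member is drawn as `c1coc([CH2:1][OH:5])n1.COC[CH:9]=[O:2]>>c1coc([CH:1]=[O:5])n1.COC[CH2:9][OH:2]`, and the 2-fluorophenyl member takes the alcohol `Fc1ccccc1[CH2:1][OH:5]` with the same aldehyde, `COC[CH:9]=[O:2]`. In both, C1 carries the ring, the hydroxyl group O5-H5 and the hydrogen H1, while C9 of the aldehyde carries a methoxymethyl group and is double-bonded to O2. In the oxazol-2-yl member, C1 sits on the ring carbon between the ring nitrogen and the ring oxygen. In the 2-fluorophenyl member, C1 sits on a ring carbon next to the carbon that bears fluorine. H1-C9 and H5-O2 form, H1-C1 and O5-H5 break, C1-O5 rises to a double bond and C9-O2 drops to a single bond. The change sits on C1, an atom that loses a bond.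

From the structures one would expect C1 to take on positive character as it gives up H1. The forecaster reasoned that the 2-fluorophenyl ring would spread that character through its pi system, and that the pull of the fluorine would be a mild penalty. The forecaster reasoned that the oxazol-2-yl ring would draw electron density from C1 through its nitrogen and oxygen, and that its pi system would offer poor support. The forecaster concluded that the 2-fluorophenyl member would have the lower barrier, and it guessed a size for the gap.

The setting, unless another is named: electronic energy, ωB97M-V/def2-TZVP//B3LYP-D3(BJ)/def2-SVP, the gas phase, with a barrier measured from the separated molecules. The direction of the effect: the blind forecast that the 2-fluorophenyl member would have the lower barrier holds: the barrier in electronic energy above the separated molecules at ωB97M-V/def2-TZVP//B3LYP-D3(BJ)/def2-SVP in the gas phase for the oxazol-2-yl member, 28.2 kcal/mol, is higher than that for the 2-fluorophenyl member, 22.3 kcal/mol. The blind forecast of 2.0 kcal/mol for the gap by which the 2-fluorophenyl member would lie below the other, both barriers taken in electronic energy above the separated molecules at ωB97M-V/def2-TZVP//B3LYP-D3(BJ)/def2-SVP in the gas phase, came out 3.9 kcal/mol too small. With the 2-fluorophenyl ring in place of the oxazol-2-yl ring on C1, the barrier in electronic energy above the separated molecules at ωB97M-V/def2-TZVP//B3LYP-D3(BJ)/def2-SVP in the gas phase of the 2-fluorophenyl member lies 5.9 kcal/mol below that of the oxazol-2-yl member.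

Now the transition states. By bond order is meant the Wiberg bond order in the IAO basis, at B3LYP-D3(BJ)/def2-SVP. The group stands on C1, and the bonds to ask about are those of H1, which passes from C1 to C9. At the transition state of the oxazol-2-yl member, H1-C1 and H1-C9 are about equally far along, and at the transition state of the 2-fluorophenyl member, H1-C1 and H1-C9 are about equally far along. The oxygen side carries H5 between O5 and O2. Here H5-O2 and O5-H5 are about equally far along at the transition state of the oxazol-2-yl member, and H5-O2 and O5-H5 are about equally far along at the transition state of the 2-fluorophenyl member. Across the two sides of the ring of atoms that exchange hydrogen, H1-C1 and H5-O2 are about equally far along at the transition state of the oxazol-2-yl member.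

Bond by bond, the two members are about the same in the mean share of their change in bond order that the four forming and breaking bonds have made, the share of its change in bond order that H1-C9 has made, the share of its change in bond order that H5-O2 has made, the share of its change in bond order that H1-C1 has made, the share of its change in bond order that O5-H5 has made and the synchronicity, all at the transition state. As for the place on the path, the transition state is central in both members.

Where the step ends: the reaction energy in electronic energy between the separate, relaxed molecules of the two sides at ωB97M-V/def2-TZVP//B3LYP-D3(BJ)/def2-SVP in the gas phase for the 2-fluorophenyl member, -5.8 kcal/mol, is lower than that for the oxazol-2-yl member, -1.1 kcal/mol. The method used for the geometries gives its own pair of barriers: the barrier in electronic energy above the separated molecules at B3LYP-D3(BJ)/def2-SVP in the gas phase for the oxazol-2-yl member, 17.6 kcal/mol, is higher than that for the 2-fluorophenyl member, 12.6 kcal/mol.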